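A: The problem as set: the rearrangement `C[O:9][C:3](C)(C)[CH2:4][CH2:5]N>>C[O:9][CH2:4][C:3](C)(C)[CH2:5]N` runs in a single step. How high is the barrier, and how long are C3-C5, C4-O9, C4-C5 and C3-O9 at the transition state? The convention for the answer comes with it. Energies are given in electronic energy at ωB97M-V/def2-TZVP//B3LYP-D3(BJ)/def2-SVP in the gas phase, unless something else is named, and a barrier is counted from the minimum at the reactant end of the path.

B: Start with what is drawn. What moves?

A: The methoxy oxygen O9 sits on C3, which also carries two methyl groups. The aminomethyl carbon C5 sits on C4. In the product the two have swapped places. C3-O9 breaks and C4-O9 forms; C4-C5 breaks and C3-C5 forms. The reacting atoms form a ring of four atoms at the transition state.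

B: What would one expect for the height, from the structures alone?

A: The forecaster reasoned that a neutral molecule with no acid and no ionising surroundings could not let the methoxy group leave as an anion. It reasoned that both migrating groups would have to bridge the link between C3 and C4 at once. Such a saddle point was expected to lie above the cost of simply cleaving the carbon-oxygen bond.

B: And for the migrating carbon?

A: The forecaster judged the reaction roughly thermoneutral, so the saddle should be close to symmetric for C5. It expected C3-C5 to be marginally the longer of the two, since the forecaster thought the new bond at the tertiary carbon would trail slightly.

B: Now the computed height.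

A: The optimised saddle point comes with a barrier of 99.6 kcal/mol in electronic energy above the minimum at the reactant end of the path at ωB97M-V/def2-TZVP//B3LYP-D3(BJ)/def2-SVP in the gas phase. The blind forecast of 78.0 kcal/mol for the barrier in electronic energy above the minimum at the reactant end of the path at ωB97M-V/def2-TZVP//B3LYP-D3(BJ)/def2-SVP in the gas phase came out 21.6 kcal/mol too low.

B: The geometry of the ring?

A: The four contacts show lengths of 2.31 Å for C3-C5 and 2.12 Å for C4-O9 and 2.13 Å for C4-C5 and 2.31 Å for C3-O9 at the transition state. On the forming carbon-carbon contact, the forecast of 2.14 Å for C3-C5 came out 0.17 Å too short. The forecast of 2.08 Å for C4-C5 came out 0.05 Å too short, which counts as a hit.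

B: How far has each bond come?

A: A definition is needed here: by bond order is meant the Wiberg bond order in the IAO basis, by charge the IAO charge, at B3LYP-D3(BJ)/def2-SVP. For the two breaking bonds, C3-O9 stands at 83% of its change in bond order at the transition state, and C4-C5 stands at 63% of its change in bond order. For the two forming bonds, C3-C5 stands at 25% of its change in bond order, and C4-O9 stands at 21% of its change in bond order.

B: Does oxygen carry charge at that point?

A: The calculation has O9 with a charge of -0.40 e at the reactant end of the path and O9 with a charge of -0.65 e at the transition state.

In short: a barrier of 99.6 kcal/mol in electronic energy above the minimum at the reactant end of the path at ωB97M-V/def2-TZVP//B3LYP-D3(BJ)/def2-SVP in the gas phase; C3-C5 at 2.31 Å and C4-O9 at 2.12 Å and C4-C5 at 2.13 Å and C3-O9 at 2.31 Å at the transition state.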